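`COc1ccc([C-:5]([CH:3]=[CH2:6])[N+:9](C)=[CH2:4])cc1>>COc1ccc([C:5]2=[CH:3][CH2:6][CH2:4][N:9]2C)cc1`

`C[N+:9]([C-:5](c1ccccc1F)[CH:3]=[CH2:6])=[CH2:4]>>C[N:9]1[C:5](c2ccccc2F)=[CH:3][CH2:6][CH2:4]1`

As drawn, from left to right, either reaction is a 1,5-electrocyclisation of a C-vinyl azomethine ylide.

The two structures differ in one group: the aryl ring on C5 is a 4-methoxyphenyl group in the 4-methoxyphenyl member and a 2-fluorophenyl group in the 2-fluorophenyl member. The rest of the drawing is common to both. Each reactant is an open, overall neutral chain of five heavy atoms, running from C4 through N9, C5 and C3 to C6. N9 bears a methyl group and a formal positive charge and is double-bonded to the methylene carbon C4. C5 bears a formal negative charge and the aryl ring, and it is joined to the vinyl unit of C3 and C6. In both reactions the one new bond is C4-C6, which closes a five-membered ring of N9, C5, C3, C6 and C4. No bond breaks as drawn. N9-C4 drops to a single bond, C3-C6 drops to a single bond, and C5-C3 rises to a double bond. The changed group stands on C5, an end of C5-C3, and C5 is one atom removed from each end of the new bond. The methoxy group stands para to the ring carbon bonded to C5; the fluorine stands ortho to it. The products are uncharged rings that keep the methyl group on N9 and the aryl ring on C5.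

The geometries come from the gas phase for both media; either member's barrier starts from the reactant at its lowest located minimum; at 1.0 kcal/mol or less a gap counts as too close to call; electronic energy and the level B3LYP-D3(BJ)/def2-SVP hold for every barrier here.

In the gas phase the calculation gives 10.5 kcal/mol for the 4-methoxyphenyl member and 12.0 kcal/mol for the 2-fluorophenyl member: the 4-methoxyphenyl member has the lower one, by 1.5 kcal/mol.

In a conductor-like polarizable continuum model of acetonitrile, the 4-methoxyphenyl member has a barrier of 10.3 kcal/mol and the 2-fluorophenyl member one of 11.8 kcal/mol; the gap is 1.5 kcal/mol, and the lower barrier is the 4-methoxyphenyl member's.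

The change from the gas phase to the conductor-like model of acetonitrile moves the 4-methoxyphenyl member's barrier by -0.2 kcal/mol and the 2-fluorophenyl member's by -0.2 kcal/mol; the gap, the 2-fluorophenyl member's barrier less the 4-methoxyphenyl member's, stays at +1.5 kcal/mol: no move, to the tenth.

For the 123 pairs counted in this class, which 79 reactions make up, by size, the median move is 0.3 kcal/mol for a barrier and 0.2 kcal/mol for a gap, and eight gaps of ten move by 1.0 kcal/mol or less; 61 of the pairs have a gap that is called in the gas phase: in the conductor-like model of acetonitrile the order is kept in 44 of these, turned round in none and too close to call in 17; this pair is among those counted.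

With a further pair of the class in view, take the gap in the gas phase as the estimate of the gap in the conductor-like model of acetonitrile, usually to within 1.0 kcal/mol; a single barrier moves further, though by less than twice as much: 0.3 kcal/mol in the median against 0.2 kcal/mol; these numbers are on the change of medium alone, not on how true the continuum model is.

With 0.0 kcal/mol, the move of this pair's gap lies within the 1.0 kcal/mol that eight of ten keep; and the order stands: the lower barrier is the 4-methoxyphenyl member's in the gas phase and in the conductor-like model of acetonitrile.

How often such an estimate holds was counted on some computed cases of the class; for further cases it may hold less often.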